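`N#CC[N:2]=[N+:4]=[N-:3].Fc1cc(F)cc(C[C:6]#[CH:9])c1`

Student: When people quote the barrier for this azide and this alkyne, which number do they mean?

Tutor: Let us begin with the structures, and then come to the numbers. In the azide, N2 carries a methylene that bears a cyano group, N4 is the central nitrogen and N3 is the terminal one. In the alkyne, C9 carries one hydrogen, and C6 carries a methylene joined to a phenyl ring with fluorine at both meta positions. The reaction as drawn is `N#CC[N:2]=[N+:4]=[N-:3].Fc1cc(F)cc(C[C:6]#[CH:9])c1>>N#CC[n:2]1[n:4][n:3][c:6](Cc2cc(F)cc(F)c2)[cH:9]1`. Two bonds form, N2-C9 and N3-C6. The product holds a five-membered ring. The step drawn here, read from left to right, is a 1,3-dipolar cycloaddition of an azide to an alkyne.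

How high is the saddle point between these two ends? Does the figure change with the kind of energy? Does it change with the level of theory? We need a convention to start from: here, energies are given in electronic energy at ωB97M-V/def2-TZVP//B3LYP-D3(BJ)/def2-SVP in the gas phase and a barrier is counted from the separated molecules, unless something else is named. In the calculation, the step has a 19.3 kcal/mol barrier at ωB97M-V/def2-TZVP//B3LYP-D3(BJ)/def2-SVP in the gas phase, in electronic energy, above the separated molecules.

Now keep the saddle point and change the kind of energy. The next entry is a 19.9 kcal/mol barrier at ωB97M-V/def2-TZVP//B3LYP-D3(BJ)/def2-SVP in the gas phase, in electronic energy with zero-point energy, above the separated molecules. Then comes a 19.6 kcal/mol barrier at ωB97M-V/def2-TZVP//B3LYP-D3(BJ)/def2-SVP in the gas phase, in enthalpy, above the separated molecules. Free energy is next, and the step has a 31.1 kcal/mol barrier at ωB97M-V/def2-TZVP//B3LYP-D3(BJ)/def2-SVP in the gas phase, in free energy (harmonic, 1 atm), above the separated molecules. A different treatment of the low modes gives a 33.0 kcal/mol barrier at ωB97M-V/def2-TZVP//B3LYP-D3(BJ)/def2-SVP in the gas phase, in free energy (low modes after Grimme, 1 atm), above the separated molecules.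

The standard state of a free energy is the fixed reference assigned to each species, and for dissolved species that reference is a concentration. On that reference the step has a 29.2 kcal/mol barrier at ωB97M-V/def2-TZVP//B3LYP-D3(BJ)/def2-SVP in the gas phase, in free energy (harmonic, 1 M), above the separated molecules. The other treatment of the low modes gives a 31.1 kcal/mol barrier at ωB97M-V/def2-TZVP//B3LYP-D3(BJ)/def2-SVP in the gas phase, in free energy (low modes after Grimme, 1 M), above the separated molecules.

Next, keep the geometries and change the level: the barrier in electronic energy above the separated molecules in the gas phase, always with the saddle point and the minima on both sides as optimised at B3LYP-D3(BJ)/def2-SVP, comes to 13.6 kcal/mol at B3LYP-D3(BJ)/def2-SVP, 17.7 kcal/mol at M06-2X/6-31G(d), 17.7 kcal/mol at ωB97X-D/def2-SVP, 21.3 kcal/mol at ωB97X-D/def2-TZVP and 19.3 kcal/mol at ωB97M-V/def2-TZVP. Set against the geometry's own level, going from B3LYP-D3(BJ)/def2-SVP to M06-2X/6-31G(d)//B3LYP-D3(BJ)/def2-SVP, in electronic energy in the gas phase, raises the barrier, counted from the separated molecules, by 4.1 kcal/mol. Likewise, going from B3LYP-D3(BJ)/def2-SVP to ωB97X-D/def2-SVP//B3LYP-D3(BJ)/def2-SVP, in electronic energy in the gas phase, raises the barrier, counted from the separated molecules, by 4.1 kcal/mol. And going from B3LYP-D3(BJ)/def2-SVP to ωB97X-D/def2-TZVP//B3LYP-D3(BJ)/def2-SVP, in electronic energy in the gas phase, raises the barrier, counted from the separated molecules, by 7.7 kcal/mol.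

Finally, where does the step lead? The step has a -68.0 kcal/mol reaction energy at B3LYP-D3(BJ)/def2-SVP in the gas phase, in electronic energy, between the minima at the two ends of the path. It closes with a -69.3 kcal/mol reaction energy at ωB97M-V/def2-TZVP//B3LYP-D3(BJ)/def2-SVP in the gas phase, in electronic energy, between the minima at the two ends of the path.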